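What happens, bond by bond, in `O=[C:9]=[C:2](F)F.N#CC[C:7]#[C:6]C(F)(F)F>>N#CC[C:7]1=[C:6](C(F)(F)F)[C:2](F)(F)[C:9]1=O`?

Start with the bonds. Two bonds form, C2-C6 and C9-C7. On top of that, C2-C9 drops to a single bond and C7-C6 drops to a double bond. As drawn, from left to right, this step is a [2+2] cycloaddition of a ketene with an alkyne to a cyclobutenone. Partner A is `O=[C:9]=[C:2](F)F`, which bears C2 and C9, and partner B is `N#CC[C:7]#[C:6]C(F)(F)F`, which bears C6 and C7.

Now look at what sits on the reacting atoms. C2 carries two fluorines, and C9 carries the oxygen. C6 carries the trifluoromethyl group, while C7 carries a methylene group that leads on to the cyano group. So each partner has two unlike ends. Before the questions, a word on terms: charges are IAO charges and bond orders are Wiberg bond orders in the IAO basis, at B3LYP-D3(BJ)/def2-SVP.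

Do the two new bonds grow at one pace, or does one run ahead? Which partner gives electrons to the other? What does it cost to bend each molecule into shape?

Take the transition state, where the new bonds are still being made. C2-C6 at the transition state, 2.76 Å, is longer than C9-C7, 1.96 Å. How far has each bond come? The bond order of C2-C6 at the transition state, 0.10, is smaller than that of C9-C7, 0.34. As for the sequence, along the path C9-C7 changes before C2-C6. What of the drawn multiple bonds? The saddle point has a bond order of 1.44 for C2-C9 at the transition state and a bond order of 2.42 for C7-C6. Where does that place the structure between reactant and product? The saddle point is early, and on average the two forming bonds stand at 22% of their change in bond order at the transition state. Is there an intermediate on the way? The path runs in two stages through a single transition state, with no minimum between them.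

Which partner gives electrons? Partner B has given up 0.13 e of charge at the transition state. Within partner A, C9 carries 0.33 e on C9 at the reactant end of the path and then 0.26 e on C9 at the transition state.

Now to the energies. Here the level is ωB97M-V/def2-TZVP//B3LYP-D3(BJ)/def2-SVP in the gas phase, energies are told in free energy (harmonic, 1 M) and a barrier is measured from the complex of the two partners, save where something else is named. How high is the climb? The calculation gives an 18.8 kcal/mol barrier above the complex of the two partners, in free energy (harmonic, 1 M) at ωB97M-V/def2-TZVP//B3LYP-D3(BJ)/def2-SVP in the gas phase. What does bending each partner into shape cost? The electronic distortion energy of partner B at B3LYP-D3(BJ)/def2-SVP in the gas phase, 3.9 kcal/mol, is smaller than that of partner A, 13.8 kcal/mol. Between the bent partners there is an electronic interaction energy of -10.6 kcal/mol between the two distorted partners at the transition state at B3LYP-D3(BJ)/def2-SVP in the gas phase. And where does the step end, once the ring is closed? The calculation ends it with a reaction energy of -63.6 kcal/mol between the minima at the two ends of the path, in free energy (harmonic, 1 M) at ωB97M-V/def2-TZVP//B3LYP-D3(BJ)/def2-SVP in the gas phase.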